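`[CH2:6]=[N+:3]=[N-:9].c1coc([C:2]#[CH:8])n1>>c1coc([C:2]2=[CH:8][CH2:6][N:3]=[N:9]2)n1`

`CN(C)C(=O)[CH:6]=[N+:3]=[N-:9].c1coc([C:2]#[CH:8])n1>>CN(C)C(=O)[C@@H:6]1[N:3]=[N:9][C:2](c2ncco2)=[CH:8]1`

One class holds both reactions shown: taken from left to right as drawn, either one is a 1,3-dipolar cycloaddition of a diazo compound to an alkyne.

Both the hydrogen member and the dimethylcarbamoyl member take the same alkyne on the left-hand side: a carbon-carbon triple bond between C2 and C8, with an oxazole ring on C2 and a hydrogen on C8. Beside it stands a diazo compound with the chain C6, N3, N9, in which C6 is double-bonded to N3, N3 carries a formal positive charge and N9 a formal negative charge. The right-hand side of each reaction is one molecule with a five-membered ring of C2, C8, C6, N3 and N9, and the formal charges are gone. Two bonds are new: C6-C8 and N9-C2. C6-N3 drops to a single bond. C8-C2 is triple on the left-hand side and double on the right-hand side. No bond is lost outright.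

In the hydrogen member, C6 bears two hydrogens on both sides of the reaction. In the dimethylcarbamoyl member, one of these hydrogens is replaced by the dimethylcarbamoyl group, joined to C6 through its carbonyl carbon. That group stands directly on an atom whose bonds change: on the left-hand side on the diazo carbon, on the right-hand side on the ring carbon between N3 and C8. Its nitrogen, with the two methyl groups, lies two bonds from C6.

Reaction energies are ranked with their signs, the more negative being the lower, and not ranked at 1.0 kcal/mol or less apart; the four numbers rest on the structures optimised at B3LYP-D3(BJ)/def2-SVP; gas phase and electronic energy are common to the four reaction energies; a reaction energy is, for both members, the difference between the separate, relaxed molecules of the two sides, left-hand side subtracted from right-hand side.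

The hydrogen member's reaction energy at B3LYP-D3(BJ)/def2-SVP amounts to -57.3 kcal/mol, the dimethylcarbamoyl member's to -51.3 kcal/mol: a difference of 6.0 kcal/mol, and the hydrogen member lies lower.

At B3LYP-D3(BJ)/def2-TZVP, -52.6 kcal/mol is computed as the reaction energy of the hydrogen member, -45.1 kcal/mol as that of the dimethylcarbamoyl member; the two differ by 7.5 kcal/mol, with the hydrogen member the lower.

The dimethylcarbamoyl member's reaction energy less the hydrogen member's equals the energy of an exchange on paper, in which the dimethylcarbamoyl member's reaction runs forwards and the hydrogen member's backwards.

Putting B3LYP-D3(BJ)/def2-TZVP in place of B3LYP-D3(BJ)/def2-SVP shifts the hydrogen member's reaction energy by +4.7 kcal/mol and the dimethylcarbamoyl member's by +6.2 kcal/mol; the difference between the two changes by 1.5 kcal/mol, from +6.0 kcal/mol to +7.5 kcal/mol.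

From 315 reactions of this class 329 pairs were formed and counted: a reaction energy shifts by 5.2 kcal/mol in the median, a difference by 0.6 kcal/mol (sizes only); eight in ten differences change by 1.2 kcal/mol at most; 261 pairs can be ranked at B3LYP-D3(BJ)/def2-SVP, and at B3LYP-D3(BJ)/def2-TZVP the ranking is unchanged in 228, reversed in 3 and lost, as too close, in 30; this pair is part of that count.

Looking ahead to the next pair of this class, carry the difference at B3LYP-D3(BJ)/def2-SVP over unchanged; eight times out of ten the difference at B3LYP-D3(BJ)/def2-TZVP lies within 1.2 kcal/mol of that; the lower member stays the lower in 228 of 261 pairs that can be ranked; single reaction energies are shifted at least twice as much, 5.2 kcal/mol against 0.6 kcal/mol in the median; the counts compare one setting with the other and give no verdict on either level.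

The rule, applied to this pair, misses by 1.5 kcal/mol, outside the 1.2 kcal/mol allowed; and the hydrogen member keeps the lower reaction energy from B3LYP-D3(BJ)/def2-SVP to B3LYP-D3(BJ)/def2-TZVP.

How often such an estimate holds was counted on some computed cases of the class; for further cases it may hold less often.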